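How far along its path does the saddle point of this step lie, and does this step stand with the others of its class?

Let us begin with what the drawing shows at the reacting atoms, so here is the reaction with its labels: `C[n:8]1[n:4][n:9][c:2](-c2ccccc2-c2ccccc2F)[n:7]1>>C[N-:8][N+:7]#[C:2]c1ccccc1-c1ccccc1F.[N:4]#[N:9]`. N8 carries a methyl group. C2 carries a phenyl ring, and on the ring carbon next to that link stands a second phenyl ring, which has a fluorine on the carbon next to its own link. The other ring atoms, N7, N4 and N9, are bare nitrogens. The labels here are tags for atoms, and they are separate from the ring numbers in the name that comes next. The step drawn here, read from left to right, is a loss of dinitrogen from a 2,5-disubstituted tetrazole to a nitrile imine.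

Now walk round the reactant. It is a neutral five-membered ring of one carbon and four nitrogens: from C2 one passes N7, then N8, then N4, then N9, and N9 is bonded back to C2. Two bonds of this ring break in the step: C2-N9 breaks and N8-N4 breaks. These are the two ring bonds on either side of the pair N4 and N9, so that pair leaves the ring as one unit. That unit is the small product, dinitrogen, and N4-N9 is drawn there as a triple bond. No new bond joins two atoms that were apart in the reactant.

What stays behind is an open chain: the methyl group on N8, then N7, then C2 with its two phenyl rings. That chain is the nitrile imine. In its drawing N8 carries a formal negative charge, N7 carries a formal positive charge, and C2-N7 is a triple bond. So one molecule on the left gives two on the right, and four bonds change in all: two that break, and C2-N7 and N4-N9, which the right-hand side draws as triple bonds. The substituents pass through as drawn: the methyl group stays on N8, and the fluorine-bearing pair of phenyl rings stays on C2.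

Energies are electronic, at B3LYP-D3(BJ)/def2-SVP in the gas phase, counted from the minimum at the reactant end of the path; how far a bond has come means the share made of its change in Wiberg bond order between the path's two ends. The step has a barrier of 42.1 kcal/mol and a reaction energy of +21.6 kcal/mol. The saddle point in numbers: C2-N9 1.81 Å (bond order 0.52) and N8-N4 2.14 Å (bond order 0.35). On the mean the two breaking bonds have come 68% of their way at the saddle point; the 215 steps of its class computed alike show a median of 68%, eight of ten between 67% and 70%: this step lies at that median. Of these steps the half with a reaction energy of +18.9 kcal/mol or under has its saddle points at a median of 68%, the other half at 68%: within a point of each other: in this class the two halves do not part; this step is of the more uphill half. Three classes computed alike, in the order of their median reaction energies, each with that median and with the median of how far the bonds have come at its saddle points: a gas-phase insertion of a singlet carbene into the O-H bond of a single alcohol molecule, 31 steps: -60.7 kcal/mol, 59%; a 1,3-shift of a silyl group from carbon to oxygen, 56 steps: -7.7 kcal/mol, 54%; this step's class, 215 steps: +18.9 kcal/mol, 68%. A next step of this step's class has 2 points to allow for around the class's median: eight of ten or more of its steps keep within that.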